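`[H]/N=C\C(C)=[C:8](/[NH2:7])[N:3](C)C`

N3-H7 has to be made and N7-H7 has to be broken in the step `[H]/N=C\C(C)=[C:8](/[NH2:7])[N:3](C)C>>[H]/N=C\[C-](C)/[C:8](=[N:7]\[H])[NH+:3](C)C`. C8-N7 rises to a double bond, and the carbon-carbon double bond at C8 drops to a single bond. Both nitrogens stand on C8, so H7 passes from one nitrogen on C8 to the other nitrogen on the same carbon.

What changes at each nitrogen? In the reactant, N7 is bonded to C8 and to two hydrogens, and H7 is one of these. In the product, N7 keeps one hydrogen and is joined to C8 by a double bond. N3 starts with C8 and two methyl groups. In the product it holds these three and H7 as well, which makes four bonds, and it bears a positive formal charge.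

Where does the balancing charge go? The reactant as drawn has no formal charges. The product has a negative formal charge on the carbon next to C8, the one that bears a methyl group. The carbon-nitrogen double bond at the other end of the molecule is drawn the same on both sides.

Which atoms make up the reacting core? In the calculation, the reacting atoms at the transition state form a ring of four atoms: H7, N7, C8 and N3.

What is there to watch along the path? The place to look is H7 between N3 and N7. Barriers are counted from the minimum at the reactant end of the path; unless something else is named they are given in electronic energy, in the gas phase, at B3LYP-D3(BJ)/def2-SVP. The bond orders are of Wiberg's kind, in the IAO basis. 1% into the stretch of the path in which the bonds change, the electronic energy at B3LYP-D3(BJ)/def2-SVP in the gas phase stands at 14.2 kcal/mol above the minimum at the reactant end of the path; N3-H7 is 1.92 Å long (bond order 0.04), N7-H7 is 1.01 Å long (0.86).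

Where on the path does the transition state lie? The transition state comes at 60% of the stretch of the path in which the bonds change, and judged by how far the bond changes have come, the transition state is late.

What do the two bonds to H7 look like at that point? 60% into the stretch of the path in which the bonds change, the electronic energy at B3LYP-D3(BJ)/def2-SVP in the gas phase stands at 44.0 kcal/mol above the minimum at the reactant end of the path; N3-H7 is 1.25 Å long (bond order 0.48), N7-H7 is 1.38 Å long (0.39).

How high is the climb to it? The climb comes out as a barrier in electronic energy above the minimum at the reactant end of the path at B3LYP-D3(BJ)/def2-SVP in the gas phase that comes to 44.0 kcal/mol; beside it stands a barrier in electronic energy above the minimum at the reactant end of the path at ωB97M-V/def2-TZVP//B3LYP-D3(BJ)/def2-SVP in the gas phase that comes to 43.8 kcal/mol.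

Do N3-H7 and N7-H7 change together or one after the other? Along the path the bonds change in one stage. N3-H7 is half changed at 54% of the stretch of the path in which the bonds change, and N7-H7 is half changed at 53% of that stretch. N7-H7 and N3-H7 are about equally far along at the transition state.

How do H7, N3 and N7 stand in the last part of the stretch, past the transition state? 95% into the stretch of the path in which the bonds change, the electronic energy at B3LYP-D3(BJ)/def2-SVP in the gas phase stands at 38.6 kcal/mol above the minimum at the reactant end of the path; N3-H7 is 1.06 Å long (bond order 0.75), N7-H7 is 1.74 Å long (0.11). The step as drawn carries a 36.9 kcal/mol reaction energy in electronic energy between the minima at the two ends of the path at B3LYP-D3(BJ)/def2-SVP in the gas phase.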